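Let us put both on the board before we say anything about either. Here is the first reaction, `C[C:12](=[O:9])/[C:11](N)=[CH:13]/O>>C[C:12]1=[C:11](N)[CH:13](O)[O:9]1`, and beside it the second reaction, `C#C/[CH:2]=[CH:5]\[N:7](C)[NH2:10]>>C#C[CH2:2]/[CH:5]=[N+:7](/C)[NH-:10]`.

We begin with the first reaction. What goes in is `C[C:12](=[O:9])/[C:11](N)=[CH:13]/O`, a chain of four carbons. At one end a methyl group sits on the carbonyl carbon C12, whose oxygen is O9. C12 is bonded to C11, which bears an amino group. C11 is doubly bonded to C13, which bears a hydroxyl group and one hydrogen. We read a carbonyl group and a carbon-carbon double bond joined through one single bond, four atoms in a row from O9 to C13. What happens to that row? Its two ends meet: C13-O9 forms. The drawn multiple bonds shift by one place along the row. C12-O9 drops to a single bond. C12-C11 rises to a double bond. C11-C13 drops to a single bond. The product `C[C:12]1=[C:11](N)[CH:13](O)[O:9]1` holds a ring of four atoms, O9, C12, C11 and C13, and that ring is what is new. In it C13 is a saturated carbon bearing two oxygens, the ring oxygen O9 and the hydroxyl group. The amino group on C11 now sits on the ring double bond, next to the methyl-bearing C12. Every atom of the chain is still there at the end. At the saddle point the reacting atoms form a ring of four atoms. How high is the climb to that point, and what does each kind of energy make of it?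

The level is ωB97M-V/def2-TZVP on geometries from B3LYP-D3(BJ)/def2-SVP in the gas phase throughout; each barrier is counted from the minimum at the reactant end of the path. Temperature 298.15 K; zero-point and thermal terms from the frequencies at B3LYP-D3(BJ)/def2-SVP. From electronic energy to free energy, the first reaction's barrier in kcal/mol reads 42.3, 41.3 (zero-point energy added), 41.1 (enthalpy), 41.7 (free energy, harmonic, 1 atm), 41.6 (free energy, low modes after Grimme, 1 M).

Now we turn to the second reaction. What goes in is `C#C/[CH:2]=[CH:5]\[N:7](C)[NH2:10]`. An ethynyl group is bonded to C2, C2 is doubly bonded to C5, and C5 is bonded to N7. N7 bears a methyl group and the nitrogen N10, and N10 carries two hydrogens, one of them H10. Here one hydrogen travels along the chain: N10-H10 breaks and C2-H10 forms. C2-C5 drops to a single bond. In the product `C#C[CH2:2]/[CH:5]=[N+:7](/C)[NH-:10]` C2 is a methylene carbon between the ethynyl group and C5. C5 is drawn with a double bond to N7, N7 has a formal positive charge, and N10, which keeps one hydrogen, has a formal negative charge. The link between the two nitrogens is drawn single on both sides of the arrow. What is there at the end that was not there at the start is a pair of formal charges on neighbouring nitrogens and a saturated carbon next to the triple bond. What do the five kinds of energy give for this hydrogen shift?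

For the second reaction, in kcal/mol: 44.2 in electronic energy, 40.9 with zero-point energy, 40.2 as an enthalpy, 42.0 as a free energy (harmonic, 1 atm), 41.6 as a free energy (low modes after Grimme, 1 M).

We step back and look at the two drawings side by side. In each, a carbon-carbon double bond with a nitrogen on one of its carbons is drawn single at the end, and a new double bond is drawn one place along. In each, the atoms at the start are the atoms at the end. The drawings part in much else. One closes a ring and keeps all its atoms free of formal charge; the other stays an open chain and ends with two charges. One has oxygen at the carbonyl and hydroxyl groups; the other has no oxygen at all and carries a triple bond that takes no part. Sorting the pair by what goes in and what moves, one or more of the bonds that form or break in the second reaction end at a hydrogen atom, in the first reaction none does; both start from one molecule and end as one.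

What does zero-point energy do to each barrier? In the calculation, zero-point energy shifts the second reaction's barrier by -3.3 kcal/mol and the first reaction's by -1.0 kcal/mol; 2.3 kcal/mol lies between the two steps, and the lower one is the second reaction's. Next comes the passage to free energy: going from enthalpy to free energy (harmonic, 1 atm) moves the second reaction's barrier by +1.8 kcal/mol and the first reaction's by +0.6 kcal/mol: the second reaction's step is the higher by 1.2 kcal/mol. Where do the two zero-point steps stand among other computed reactions of their own kinds? -1.0 kcal/mol is the first reaction's zero-point step; the 4,051 computed reactions from one molecule with no hydrogen among the atoms whose bonds form or break have a median of -1.8 kcal/mol, with the first tenth at -3.3 kcal/mol and the last at -0.8 kcal/mol: it lies between the two tenths. And the second reaction's zero-point step, -3.3 kcal/mol, lies between the first and the last tenth of the 2,900 computed reactions from one molecule with a hydrogen among the atoms whose bonds form or break: median -3.7 kcal/mol, first and last tenth -5.5 kcal/mol and -2.6 kcal/mol. Then we change the standard state.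

From 1 atm to 1 M neither free-energy barrier moves: in each reaction one species becomes one saddle point.

Where does that leave the two barriers against each other? For this pair, the second reaction's barrier is the higher by 1.9 kcal/mol in electronic energy; in free energy (low modes after Grimme, 1 M) nothing is left of the gap: the two are equal. Set against other pairs, as in 81 of 100 pairs of this kind, the reaction with a hydrogen among the atoms whose bonds form or break has the lower zero-point step.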